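`[Br-:2].COc1ccc(C[S@@+:6](C)[CH3:4])cc1`

Three carbon groups sit on the positively charged sulfur S6: the methyl carbon C4, a second methyl group and a benzyl group whose ring carries a methoxy group para to the benzylic carbon. C4 has three hydrogens and S6 as its neighbours. The partner is a bromide anion, Br2, with a formal negative charge. The step as drawn is `[Br-:2].COc1ccc(C[S@@+:6](C)[CH3:4])cc1>>[Br:2][CH3:4].COc1ccc(C[S:6]C)cc1`. The step drawn here, read from left to right, is a bimolecular nucleophilic substitution at an onium salt by an anion. Br2-C4 forms and C4-S6 breaks. The second methyl group and the benzyl group stay on S6, which ends as the neutral sulfur of a sulfide, and Br2 ends on C4 in neutral bromomethane. The right-hand side carries neither of the two formal charges of the left-hand side.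

The forecaster reasoned that bromide should be a soft, polarizable nucleophile toward an open methyl carbon. It expected the flattening of the methyl group and the desolvation of bromide to be the main costs of the climb. The forecaster argued that a polar continuum should stabilise the separated ions, and that this stabilization should add to the barrier. The forecaster thought the loss of both charges should favour the forward direction. It argued that the neutral products should gain little from solvation and that the charged reactants should lose a great deal. It expected a reaction that releases energy, with the continuum stabilization of the ions moderating the amount.

Here the level is ωB97M-V/def2-TZVP//B3LYP-D3(BJ)/ma-def2-SVP (with p functions on hydrogen) in a conductor-like polarizable continuum model of acetonitrile, energies are told in electronic energy and a barrier is measured from the separated molecules, save where something else is named; the geometries were optimised in that medium too. How high does the saddle point stand above the separated ions? The calculation gives a barrier that comes to 24.8 kcal/mol in electronic energy above the separated molecules at ωB97M-V/def2-TZVP//B3LYP-D3(BJ)/ma-def2-SVP (with p functions on hydrogen) in a conductor-like polarizable continuum model of acetonitrile. On the height of that climb, the blind forecast of 17.0 kcal/mol for the barrier in electronic energy above the separated molecules at ωB97M-V/def2-TZVP//B3LYP-D3(BJ)/ma-def2-SVP (with p functions on hydrogen) in a conductor-like polarizable continuum model of acetonitrile lies 7.8 kcal/mol under the calculated value.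

The same saddle point carries a different number in each kind of energy. Zero-point energy is the next kind, with a barrier that comes to 23.6 kcal/mol in electronic energy with zero-point energy above the separated molecules at ωB97M-V/def2-TZVP//B3LYP-D3(BJ)/ma-def2-SVP (with p functions on hydrogen) in a conductor-like polarizable continuum model of acetonitrile. The enthalpy of activation is the difference in enthalpy between the saddle point and the reactants, where enthalpy is the electronic energy plus the zero-point and thermal energy and the pressure-volume term. Enthalpy brings a barrier that comes to 23.7 kcal/mol in enthalpy above the separated molecules at ωB97M-V/def2-TZVP//B3LYP-D3(BJ)/ma-def2-SVP (with p functions on hydrogen) in a conductor-like polarizable continuum model of acetonitrile. The harmonic treatment of free energy gives a barrier that comes to 29.7 kcal/mol in free energy (harmonic, 1 atm) above the separated molecules at ωB97M-V/def2-TZVP//B3LYP-D3(BJ)/ma-def2-SVP (with p functions on hydrogen) in a conductor-like polarizable continuum model of acetonitrile. Treating the low modes after Grimme yields a barrier that comes to 30.8 kcal/mol in free energy (low modes after Grimme, 1 atm) above the separated molecules at ωB97M-V/def2-TZVP//B3LYP-D3(BJ)/ma-def2-SVP (with p functions on hydrogen) in a conductor-like polarizable continuum model of acetonitrile. The molar standard state, with those same low modes, brings a barrier that comes to 28.9 kcal/mol in free energy (low modes after Grimme, 1 M) above the separated molecules at ωB97M-V/def2-TZVP//B3LYP-D3(BJ)/ma-def2-SVP (with p functions on hydrogen) in a conductor-like polarizable continuum model of acetonitrile. The harmonic treatment at that standard state has a barrier that comes to 27.8 kcal/mol in free energy (harmonic, 1 M) above the separated molecules at ωB97M-V/def2-TZVP//B3LYP-D3(BJ)/ma-def2-SVP (with p functions on hydrogen) in a conductor-like polarizable continuum model of acetonitrile.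

What remains is where the step leads. The path closes with a 10.9 kcal/mol reaction energy in electronic energy between the minima at the two ends of the path at ωB97M-V/def2-TZVP//B3LYP-D3(BJ)/ma-def2-SVP (with p functions on hydrogen) in a conductor-like polarizable continuum model of acetonitrile. The same path carries a 10.5 kcal/mol reaction energy in electronic energy between the minima at the two ends of the path at B3LYP-D3(BJ)/ma-def2-SVP (with p functions on hydrogen) in a conductor-like polarizable continuum model of acetonitrile. The separated molecules show an 8.8 kcal/mol reaction energy in electronic energy between the separate, relaxed molecules of the two sides at ωB97M-V/def2-TZVP//B3LYP-D3(BJ)/ma-def2-SVP (with p functions on hydrogen) in a conductor-like polarizable continuum model of acetonitrile. The blind forecast of -12.0 kcal/mol for the reaction energy in electronic energy between the separate, relaxed molecules of the two sides at ωB97M-V/def2-TZVP//B3LYP-D3(BJ)/ma-def2-SVP (with p functions on hydrogen) in a conductor-like polarizable continuum model of acetonitrile lies 20.8 kcal/mol under the calculated value.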